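`[CH:1]#[N+:3][CH2-:8].CC(C)(C)C(=O)[CH:7]=[CH2:2]`

C1-C2 forms as a new bond, C8-C7 forms as a second new bond, and C2-C7 drops to a single bond; no bond breaks. One reactant is the parent nitrile ylide, `[CH:1]#[N+:3][CH2-:8]`. Its three-atom chain runs from C1 through N3 to C8: the terminal carbon C1 carries one hydrogen and a triple bond to N3, N3 bears the formal positive charge, and C8 is a methylene carbon with the formal negative charge. Hydrogen alone sits on the two carbons of this chain. The other reactant is a vinyl ketone, `CC(C)(C)C(=O)[CH:7]=[CH2:2]`. Its double bond runs from C7 to the terminal methylene carbon C2. C2 carries two hydrogens, and C7 carries one hydrogen and the carbonyl carbon of a tert-butyl ketone, so the acyl group stands directly on a reacting atom. The carbon-oxygen double bond and the tert-butyl group appear unchanged on both sides of the reaction as drawn.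

The product is `CC(C)(C)C(=O)[C@@H:7]1[CH2:8][N:3]=[CH:1][CH2:2]1`, a neutral molecule with no formal charges. It contains a five-membered ring of four carbons and one nitrogen. Going round this ring, the atoms are C7, C8, N3, C1 and C2, and C2 is joined back to C7. N3 and C1 are now linked by a double bond, the one double bond of the ring, and C1 keeps its hydrogen. C8 and C2 are the two methylene carbons of the ring, C8 attached to the nitrogen and C2 attached to C1. C7 keeps its hydrogen and its acyl group, so the tert-butyl ketone ends up as the ring's one substituent, on C7, which is the one stereocentre of the product.

As drawn, this reaction is a 1,3-dipolar cycloaddition of a nitrile ylide to an alkene; a card of that class is counted over 30 such reactions that we have computed ourselves, each with a path that joins its two ends; all of them are computed here along the path that bonds the substituted carbon of the alkene to the ylide carbon of the dipole, and pair a nitrile ylide with a 1,1-disubstituted alkene or a monosubstituted alkene. The level is ωB97M-V/def2-TZVP//B3LYP-D3(BJ)/def2-SVP in the gas phase, the energies are electronic, and a barrier counts from the separated molecules. From -1.1 kcal/mol to 11.5 kcal/mol run the middle eight tenths of the card's barriers; the median of all is 5.5 kcal/mol. How far such an estimate carries, the members show: left out in turn and given the median of the others, they are missed by 4.8 kcal/mol on the mean; for 17% of them the estimate lies within two kcal/mol. Left out in its turn, this reaction is given 6.0 kcal/mol. The calculation gives a barrier of -0.2 kcal/mol. That lies inside the span of the card's middle eight tenths. At 6.2 kcal/mol too high, the estimate's miss is larger than the card's mean error of 4.8 kcal/mol. At the saddle point, C1-C2: between 2.30 Å and 2.39 Å in eight of ten of the card's reactions, 2.34 Å by the card's estimate, 2.31 Å in the calculation; C8-C7: between 2.47 Å and 2.79 Å in eight of ten of the card's reactions, 2.57 Å by the card's estimate, 2.84 Å in the calculation. The saddle point is early, judged by how far the bond changes have come.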